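Bonds to make and break, read from `CCOC(=O)[C:9]1=[CH:1][C@H:6](C)[N:4]=[N:2][CH2:3]1>>CCOC(=O)[C:9](/[CH:1]=[CH:6]\C)=[CH2:3].[N:4]#[N:2]`: C6-N4 and C3-N2 break, C6-C1 and C9-C3 each rise to a double bond, and C1-C9 drops to a single bond.

The step drawn here, read from left to right, is a retro-Diels-Alder loss of dinitrogen from a 3,6-dihydropyridazine to a diene.

The reactant, `CCOC(=O)[C:9]1=[CH:1][C@H:6](C)[N:4]=[N:2][CH2:3]1`, is a six-membered ring with two neighbouring nitrogens. Its ring runs C9, C1, C6, N4, N2, C3 and back to C9, with C1-C9 and N2-N4 drawn double. C3 is a methylene carbon between N2 and C9. C9 carries the ethyl ester group, and C1 carries one hydrogen. C6 carries a methyl group and one hydrogen, and it is a stereocentre as drawn.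

Two molecules stand on the product side. The diene `[CH2:3]=[C:9](/[CH:1]=[CH:6]\C)C(=O)OCC` is an open chain with C3 as its methylene end. C6 is now an alkene carbon and no stereocentre, and the drawing puts its methyl group cis to C9 across C6-C1. The other product, `[N:4]#[N:2]`, is dinitrogen, made of N2 and N4 alone, and N2-N4 is drawn triple there.

The comparison is of electronic energies in the gas phase; only the level of the energy changes: the geometries are those of B3LYP-D3(BJ)/def2-SVP; a reaction energy is the difference between the separate, relaxed molecules of the two sides.

This step's reaction energy reads -34.0 kcal/mol at M06-2X/def2-TZVP and -33.0 kcal/mol at ωB97M-V/def2-TZVP, a shift of +1.0 kcal/mol.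

Among the 345 steps counted for this class, the median shift is +1.1 kcal/mol, with eight of ten between +0.6 kcal/mol and +1.8 kcal/mol; this step is among those counted and lies inside that span.

For a further step of this class, the reaction energy at ωB97M-V/def2-TZVP is estimated as the one at M06-2X/def2-TZVP plus 1.1 kcal/mol; the margin is 0.7 kcal/mol (how far the span above reaches from its median); what the margin covers is the shift's spread among the counted steps, not the error of either level.

For this step the rule yields -34.0 kcal/mol plus 1.1 kcal/mol, that is -32.9 kcal/mol, where ωB97M-V/def2-TZVP gives -33.0 kcal/mol; 0.1 kcal/mol apart, inside the margin.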